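`CS[C:5](=[S:6])[O:1][c:8]1ccc(OC(C)=O)cc1`

Start at C5, the carbon at the heart of the reactant. Three groups sit on it: a methylthio group, the sulfur S6 joined by a double bond, and the oxygen O1 joined by a single bond. O1 links C5 to a benzene ring through the ring carbon C8. Opposite C8 on that ring, in the para position, stands an acetoxy group. S6 is bonded to C5 alone.

The two sides of the step are these: `CS[C:5](=[S:6])[O:1][c:8]1ccc(OC(C)=O)cc1>>CS[C:5]([S:6][c:8]1ccc(OC(C)=O)cc1)=[O:1]`. As drawn, from left to right, this step is a 1,3 shift of an aryl group from oxygen to sulfur in O-aryl thiono compounds.

Read across the arrow, the benzene ring stays whole, the methylthio group stays on C5 and the acetoxy group stays on the ring, drawn alike on both sides. The changes gather around four atoms: C8, O1, C5 and S6. C8-S6 forms and C8-O1 breaks, so C8 is the atom at which both drawn changes meet. C5-S6 drops to a single bond and O1-C5 rises to a double bond. On the right, O1 is bonded to C5 alone, and S6 stands between C5 and the ring.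

To follow these atoms along the path, two conventions are needed. Here the level is B3LYP-D3(BJ)/def2-SVP in the gas phase, energies are told in electronic energy and a barrier is measured from the minimum at the reactant end of the path, save where something else is named. Bond orders are Wiberg bond orders in the IAO basis. The path has a single stage.

Where does the transition state lie? The transition state is reached at 48% of the stretch of the path in which the bonds change.

How far have the bond changes come at that point? Judged by how far the bond changes have come at the transition state, 53% on average (under 40% early, over 60% late), the transition state is central; the per cent of the stretch says where it lies on the way, which is another measure.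

How high does the transition state stand above the reactant? The calculation gives a barrier of 41.0 kcal/mol at B3LYP-D3(BJ)/def2-SVP in the gas phase, in electronic energy, above the minimum at the reactant end of the path. Beside it stands a barrier of 42.6 kcal/mol at ωB97M-V/def2-TZVP//B3LYP-D3(BJ)/def2-SVP in the gas phase, in electronic energy, above the minimum at the reactant end of the path.

What are the distances from C8 to S6 and O1 near the top of the climb? 49% of the way along the stretch of the path in which the bonds change, the electronic energy at B3LYP-D3(BJ)/def2-SVP in the gas phase lies 40.9 kcal/mol above the minimum at the reactant end of the path; C8-S6 measures 2.31 Å (bond order 0.54), C8-O1 measures 1.89 Å (0.40).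

How do C8-S6 and C8-O1 stand on the way down? 96% of the way along that stretch, the energy lies at 14.5 kcal/mol; C8-S6 measures 2.00 Å (bond order 0.93), C8-O1 measures 2.27 Å (0.04). From the point at 96% of that stretch the energy has 28.1 kcal/mol yet to fall to the minimum at the product end of the path. The step has a reaction energy of -13.6 kcal/mol at B3LYP-D3(BJ)/def2-SVP in the gas phase, in electronic energy, between the minima at the two ends of the path.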